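`C[C:5]([CH3:1])=[C:9](C)[CH-:4][N+:8]#[C:10]c1ccccc1F>>C[C:5](=[CH2:1])/[C:9](C)=[CH:4]\[N:8]=[CH:10]\c1ccccc1F`

`C[C:5]([CH3:1])=[C:9](C)[CH-:4][N+:8]#[C:10]C#N>>C[C:5](=[CH2:1])/[C:9](C)=[CH:4]\[N:8]=[CH:10]\C#N`

One class holds both reactions shown: taken from left to right as drawn, either one is a [1,6] shift of hydrogen from a methyl group, cis to the dipole on the far carbon of the vinyl group, to the nitrile carbon of a C-vinyl nitrile ylide, giving a 2-azatriene.

Same in both reactions: the chain of atoms C1, C5, C9, C4, N8, C10, and the bond changes along it, told once here for the two members. On the left-hand side stands the ylide. C1 is a methyl carbon on C5 and carries H1, C5 is double-bonded to C9, C4 carries a formal minus charge, N8 a formal plus charge, and N8 is triple-bonded to C10. On the right-hand side stands the neutral azatriene. H1-C10 forms. H1-C1 breaks, and C1 is now a methylene end. C1-C5 rises to a double bond. C5-C9 drops to a single bond. C9-C4 rises to a double bond. The triple bond from nitrogen to the carbon carrying the group is a double bond on the right-hand side, and both formal charges are gone.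

The one thing changed is the group on C10: a 2-fluorophenyl ring in the 2-fluorophenyl member, a cyano group in the cyano member. On each side it sits directly on C10, an atom whose bonds change. The ring is attached through one ring carbon, and its fluorine stands on the neighbouring ring carbon, three bonds away from C10. The cyano group is attached through its carbon, and its nitrogen is two bonds away from C10.

A reaction energy is, for both members, the difference between the reactant and the product, each at its lowest located minimum, left-hand side subtracted from right-hand side; lower means further towards the negative; at 1.0 kcal/mol or less apart, two reaction energies are too close to call; the same structures, those optimised in the gas phase, are used in both media; what is compared throughout is the electronic reaction energy at B3LYP-D3(BJ)/def2-SVP.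

The 2-fluorophenyl member's reaction energy in the gas phase amounts to -25.2 kcal/mol, the cyano member's to -20.3 kcal/mol; the 2-fluorophenyl member's reaction energy is the lower of the two, by 4.9 kcal/mol.

In a conductor-like polarizable continuum model of toluene, -24.7 kcal/mol is computed as the reaction energy of the 2-fluorophenyl member, -20.0 kcal/mol as that of the cyano member: a difference of 4.7 kcal/mol, and the 2-fluorophenyl member lies lower.

On paper, the cyano member's reaction forwards and the 2-fluorophenyl member's backwards add up to an exchange, whose energy is the cyano member's reaction energy less the 2-fluorophenyl member's.

The shifts from the gas phase to the conductor-like model of toluene are +0.5 kcal/mol (the 2-fluorophenyl member) and +0.3 kcal/mol (the cyano member); with its sign, the difference is +4.9 kcal/mol before and +4.7 kcal/mol after the change, 0.2 kcal/mol apart.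

For 123 counted pairs from 113 reactions of the class, 0.2 kcal/mol is the median size of a difference's change, 0.2 kcal/mol that of a reaction energy's shift; in eight pairs out of ten the change is 0.3 kcal/mol or less; a lower member can be named in the gas phase in 88 pairs: in the conductor-like model of toluene the same member is lower in 82, the other in none, and the call is too close in 6; this pair is one of the pairs counted for the class.

If a pair is a new one of this class, take the difference as it stands in the gas phase and use that value in the conductor-like model of toluene: eight pairs out of ten stay within 0.3 kcal/mol; the ranking is kept in 82 of 88 ranked pairs; here the difference is no steadier than a single reaction energy, whose median shift is 0.2 kcal/mol against 0.2 kcal/mol; the 0.3 kcal/mol reflects how the differences scatter, not how accurate the continuum model is.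

Held against that rule, this pair's difference changes by 0.2 kcal/mol, within the rule's 0.3 kcal/mol; the 2-fluorophenyl member stays the lower member, in the gas phase and in the conductor-like model of toluene.

How often such an estimate holds was counted on some computed cases of the class; for further cases it may hold less often.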